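`O=[c:2]1[o:9][n:5][c:4](-[c:8]2ccccc2C(F)F)[o:1]1>>O=[C:2]=[O:9].FC(F)c1cccc[c:8]1[N:5]=[C:4]=[O:1]`

`O=[c:2]1[o:9][n:5][c:4](-[c:8]2ccccc2Cc2ccccc2)[o:1]1>>O=[C:2]=[O:9].c1ccc(Cc2cccc[c:8]2[N:5]=[C:4]=[O:1])cc1`

Each of the two reactions drawn here, read from left to right, is a loss of carbon dioxide from a dioxazolone to an isocyanate (the Lossen type).

One change between the two structures: the difluoromethyl member has a difluoromethyl group on the benzene ring, and the benzyl member has a benzyl group in that same position. The rest of the drawing is identical, labels included. The difluoromethyl group is one carbon bearing two fluorines and a hydrogen; the benzyl group is a methylene carrying a phenyl ring.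

Each reactant is a dioxazolone: a five-membered ring of two carbons, two oxygens and one nitrogen. The ring runs C2, O9, N5, C4, O1 and closes on C2. C2 holds a carbonyl oxygen outside the ring, and C4 holds the benzene ring through C8.

The bond changes are the same for both members. One bond forms, C8-N5, which puts the aryl carbon on nitrogen. Three bonds break: C8-C4, N5-O9 and C2-O1. C4-O1 rises to a double bond, and so does O9-C2.

The changed group sits on the ring carbon next to C8, ortho to the dioxazolone. That places it next to a reacting atom, and none of its own bonds is touched.

Both members give carbon dioxide, made of C2, O9 and the carbonyl oxygen. The other product is an aryl isocyanate, with N5, C4 and O1 in a chain on C8 and the group still on the neighbouring ring carbon.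

Two barriers that lie 1.0 kcal/mol or less apart count as too close to call; both kinds of energy rest on the geometries computed at B3LYP-D3(BJ)/def2-SVP, and the harmonic frequencies are computed there too; the numbers compared are barriers at B3LYP-D3(BJ)/def2-SVP in the gas phase; for either member a barrier is the height above the reactant at its lowest located minimum; the zero-point-corrected energy is the electronic energy plus the zero-point energy of the harmonic vibrations.

In electronic energy, the difluoromethyl member has a barrier of 40.1 kcal/mol and the benzyl member one of 38.3 kcal/mol; between the two lies a gap of 1.8 kcal/mol, the benzyl member being the lower.

The barriers in the zero-point-corrected energy are 36.8 kcal/mol for the difluoromethyl member and 35.1 kcal/mol for the benzyl member; the gap is 1.7 kcal/mol, and the lower barrier is the benzyl member's.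

The barriers move by -3.3 kcal/mol for the difluoromethyl member and by -3.2 kcal/mol for the benzyl member between electronic energy and the zero-point-corrected energy; the gap between the two, counted as the benzyl member's barrier less the difluoromethyl member's, changes from -1.8 kcal/mol to -1.7 kcal/mol, by 0.1 kcal/mol.

Over 269 counted pairs, made of 190 reactions of this class, by size, the median move is 3.2 kcal/mol for a barrier and 0.1 kcal/mol for a gap, and eight gaps of ten move by 0.1 kcal/mol or less; 63 of the pairs have a gap that is called in electronic energy: in the zero-point-corrected energy the order is kept in 55 of these, turned round in none and too close to call in 8; the count takes in this pair too.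

For a further pair of this class, carry the gap over from electronic energy to the zero-point-corrected energy unchanged and allow 0.1 kcal/mol, which covers eight cases of ten; a single barrier is another matter: its median move, 3.2 kcal/mol, is at least twice the gap's, 0.1 kcal/mol; what is counted is what the change of the kind of energy does to a pair's gap, not the error of the harmonic treatment.

Here the gap moves by 0.1 kcal/mol, which is within the allowance of 0.1 kcal/mol; the benzyl member has the lower barrier in electronic energy and in the zero-point-corrected energy alike: the order holds.

How often such an estimate holds was counted on some computed cases of the class; for further cases it may hold less often.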